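For the step `N[C:3](=NC(=O)[C:2](O)=[O:4])[NH2:8]>>N[C:3]1=NC(=O)[C:2](O)([NH2:8])[O:4]1`, which bonds change between which atoms, what is its barrier, and what is to be allowed for on a next step of its class?

C3 is the central carbon of a guanidine unit: it bears two amino groups, one of them with N8 as its nitrogen, and a double bond to a third nitrogen. That third nitrogen carries a carbonyl group, and the carbon of this carbonyl is bonded to C2. C2 is the carbon of a carboxylic acid group, with a hydroxyl group and a double bond to O4. C3 and C2 are thus linked through two atoms, the third nitrogen and the carbonyl carbon. N8 is the end of its amino group and carries two hydrogens; O4 is a terminal oxygen. In this step an amino nitrogen and a carboxyl oxygen each bond to the other's carbon.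

By its class are meant the steps of two public data sets, computed anew, that share its pattern of bonds formed, broken and changed in order between the same elements.

Two bonds form and one breaks. C2-N8 forms, and it joins the amino nitrogen to the carboxyl carbon. C3-O4 forms, and it joins the carboxyl oxygen to the guanidine carbon. C3-N8 breaks. C2-O4 drops to a single bond. At the saddle point the reacting atoms C2, N8, C3 and O4 form a ring of four atoms. No hydrogen changes its place in this step.

New in the product is a five-membered ring of C3, the third nitrogen, the carbonyl carbon, C2 and O4. C2 now bears the hydroxyl group and the amino group of N8 on one ring carbon, and C3 keeps one amino group beside the ring oxygen O4.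

The geometries come from B3LYP-D3(BJ)/def2-SVP; the barriers, electronic energies in the gas phase, count from the minimum at the reactant end of the path. At M06-2X/def2-TZVP this step's barrier is 66.9 kcal/mol, at ωB97M-V/def2-TZVP 65.4 kcal/mol: a move by -1.5 kcal/mol. The class's own record, 96 steps computed alike: a median move of -0.6 kcal/mol, eight of ten from -2.4 kcal/mol to +0.5 kcal/mol: this step lies inside that span. What to allow for on a next step of this class computed alike: 1.8 kcal/mol around the barrier at M06-2X/def2-TZVP with the class's median added, as in eight of ten or more of these steps. For this step too the sum came within the allowance: 66.3 kcal/mol, 0.9 kcal/mol from its barrier at ωB97M-V/def2-TZVP; without the median added the miss is 1.5 kcal/mol; this step is itself among the 96 steps counted.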